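Two new bonds have to be made in `CCC[C:2]#[N+:4][C-:7](C)C.COC(=O)[C:3]#[N:8]>>CCC[C:2]1=[N:4][C:7](C)(C)[N:8]=[C:3]1C(=O)OC`: C2-C3 and C7-N8. No bond has to be broken outright in the drawing. In `CCC[C:2]#[N+:4][C-:7](C)C`, C2 bears a propyl chain and stands triple-bonded to N4, which carries the formal plus charge. C7, joined to N4 by a single bond, bears two methyl groups and the formal minus charge. In `COC(=O)[C:3]#[N:8]`, C3 bears the ester group and stands triple-bonded to N8. C2 and C7 are the two ends of the unit C2, N4, C7; C3 and N8 are the two ends of the cyano group. Each new bond joins one end of the first unit to one end of the second. The product `CCC[C:2]1=[N:4][C:7](C)(C)[N:8]=[C:3]1C(=O)OC` carries a five-membered ring. That ring runs through C2, N4, C7, N8 and C3, with the propyl chain on C2, the two methyl groups on C7 and the ester group on C3. C3-N8, triple in the cyano group, is drawn double in the ring, and C2-N4 likewise drops from triple to double. N4-C7 is drawn single on both sides of the arrow. The formal charges of N4 and C7 are absent from the drawn product.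

The step drawn here, read from left to right, is a 1,3-dipolar cycloaddition of a nitrile ylide to a cyano group. The setting, unless another is named: electronic energy, B3LYP-D3(BJ)/def2-SVP, the gas phase, with a barrier measured from the complex of the two partners. The bond orders are of Wiberg's kind, in the IAO basis. The distances to watch are those of C2-C3 and C7-N8. The point at 3% of the stretch of the path in which the bonds change has an electronic energy at B3LYP-D3(BJ)/def2-SVP in the gas phase of 1.8 kcal/mol above the complex of the two partners, with 2.54 Å for C2-C3 (bond order 0.09), 2.66 Å for C7-N8 (0.07). Where does the transition state lie? The transition state comes at 28% of the stretch of the path in which the bonds change. How high does it stand? The calculation places the saddle point at a barrier of 3.3 kcal/mol at B3LYP-D3(BJ)/def2-SVP in the gas phase, in electronic energy, above the complex of the two partners. Beside it stands a barrier of 4.0 kcal/mol at ωB97M-V/def2-TZVP//B3LYP-D3(BJ)/def2-SVP in the gas phase, in electronic energy, above the complex of the two partners. Is this transition state early or late? Early or late is judged here by the bond orders: on average the two forming bonds have come 17% of their way at the transition state (early under 40%, late over 60%), which makes it early; the place on the way, in per cent of the stretch, is a second measure. The path has a single stage. Attention then returns to C2, C3, C7 and N8, the four atoms of the two new bonds. What do C2-C3 and C7-N8 look like toward the close of the stretch? The point at 96% of the stretch of the path in which the bonds change has an electronic energy at B3LYP-D3(BJ)/def2-SVP in the gas phase of 43.6 kcal/mol below the complex of the two partners, with 1.55 Å for C2-C3 (bond order 0.97), 1.62 Å for C7-N8 (0.89). The point at 96% of that stretch is not the path's end: its energy stands 13.9 kcal/mol above the minimum at the product end of the path. The calculation gives a reaction energy of -57.5 kcal/mol at B3LYP-D3(BJ)/def2-SVP in the gas phase, in electronic energy, between the minima at the two ends of the path.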